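The question is how high the barrier of the step `Clc1ccc(/[CH:4]=[S+:3]/[O-:2])cc1.N#CC[C:1]#[CH:5]>>N#CC[C:1]1=[CH:5][C@H:4](c2ccc(Cl)cc2)[S:3][O:2]1` stands, how long its two forming bonds are at the transition state and where on the path that transition state lies.

On seeing the structures the forecaster thought of a bent dipole C4-S3-O2 adding across the triple bond of a terminal alkyne. As drawn, from left to right, this step is a 1,3-dipolar cycloaddition of a sulfine (a thiocarbonyl oxide) to an alkyne. Partner A is `[O-:2]/[S+:3]=[CH:4]/c1ccc(Cl)cc1`, which bears O2, S3 and C4, and partner B is `[CH:5]#[C:1]CC#N`, which bears C1 and C5. The drawn product is a five-membered ring of O2, S3, C4, C5 and C1. Two bonds form, C4-C5 and O2-C1. C4-S3 drops to a single bond, and the triple bond C5-C1 is drawn as a double bond in the ring. C4 carries the chlorophenyl ring, C1 carries the cyanomethyl group and C5 carries a hydrogen.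

The forecaster reasoned that the cyano group sat one carbon away from the triple bond and would activate it only weakly through induction. The forecaster judged the alkyne to be not strongly electron-poor and the sulfine to be a moderately reactive dipole. It thought the chlorophenyl ring too mildly withdrawing to change the picture much. From these points it inferred a value for the barrier in enthalpy.

The forecaster reasoned that the aryl ring made C4 the large-coefficient end of the dipole. It reasoned that the cyanomethyl group on C1 gave C5 the larger coefficient in the alkyne. C4 should therefore reach C5, and C4-C5 should be the shorter of the two new bonds at the transition state. The forecaster assumed that oxygen was the harder and less polarisable end, and that O2-C1 would stay the longer contact. The forecaster inferred a length for each bond on these lines. The forecaster concluded that a strongly exothermic ring closure would give a central transition state.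

How high is the barrier? Energies are given in enthalpy at PBE0-D3(BJ)/def2-TZVP//B3LYP-D3(BJ)/def2-SVP in the gas phase, unless something else is named, and a barrier is counted from the separated molecules. For the step as a whole the calculation has a reaction energy of -53.6 kcal/mol in enthalpy between the separate, relaxed molecules of the two sides at PBE0-D3(BJ)/def2-TZVP//B3LYP-D3(BJ)/def2-SVP in the gas phase. The climb can be taken apart into what each partner pays in distortion and what the pair gets back in interaction. The electronic distortion energy of partner A at B3LYP-D3(BJ)/def2-SVP in the gas phase, 10.8 kcal/mol, is larger than that of partner B, 9.2 kcal/mol. The 10.8 kcal/mol of electronic energy to distort partner A, the 9.2 kcal/mol of electronic energy to distort partner B and the electronic interaction energy of -12.9 kcal/mol between them add up to the barrier of 7.1 kcal/mol in electronic energy above the separated molecules at B3LYP-D3(BJ)/def2-SVP in the gas phase. Counted in enthalpy, the step has a barrier in enthalpy above the separated molecules at PBE0-D3(BJ)/def2-TZVP//B3LYP-D3(BJ)/def2-SVP in the gas phase that comes to 13.5 kcal/mol. The blind forecast of 19.0 kcal/mol for the barrier in enthalpy above the separated molecules at PBE0-D3(BJ)/def2-TZVP//B3LYP-D3(BJ)/def2-SVP in the gas phase came out 5.5 kcal/mol too high.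

How long are the new bonds? The optimised structure of the saddle point has C4-C5 at 2.18 Å at the transition state. The forecast of 2.20 Å for C4-C5 came out 0.02 Å too long, which counts as a hit. The other new bond appears as O2-C1 at 2.16 Å. The forecast of 2.42 Å for O2-C1 came out 0.26 Å too long. The finished ring has C4-C5 at 1.51 Å at the product end of the path and O2-C1 at 1.36 Å.

What do the orbitals and the electrons add? By bond order is meant the Wiberg bond order in the IAO basis, by charge the IAO charge, at B3LYP-D3(BJ)/def2-SVP. The frontier orbitals of the two partners offer two pairings: the gap from the HOMO of partner A to the LUMO of partner B at B3LYP-D3(BJ)/def2-SVP, 6.3 eV, is larger than the gap from the HOMO of partner B to the LUMO of partner A at B3LYP-D3(BJ)/def2-SVP, 5.3 eV. Between the partners, partner A has taken up 0.04 e of charge at the transition state, and partner B has given up 0.04 e of charge at the transition state.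

Where on the path does the transition state lie? The two new bonds carry a bond order of 0.35 for C4-C5 at the transition state and a bond order of 0.28 for O2-C1. The three remaining bonds of the reacting set show a bond order of 1.28 for C4-S3, a bond order of 2.49 for C5-C1 and a bond order of 1.15 for O2-S3. Along the path the bonds change in one stage. Set against both ends of the path, C4-C5 stands at 34% of its change in bond order at the transition state, and O2-C1 stands at 25% of its change in bond order. On average the two forming bonds stand at 30% of their change in bond order. The blind forecast that the transition state would be central does not hold: the transition state is early.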